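The forecaster in this case could see the structures and the bonds that change, and it could see no energy, no distance and no bond order from the calculation. This discussion keeps those two kinds of knowledge apart. The step as drawn is `CC[C:1](=O)[O:5]/[C:6](C)=[N:4]/c1cccc(Cl)c1>>CC[C:1](=O)[N:4](c1cccc(Cl)c1)[C:6](C)=[O:5]`. As drawn, from left to right, this step is a Mumm rearrangement. In the drawing, C1 carries the ethyl group and a carbonyl oxygen, and it is bonded to O5. O5 is bonded to C6, which carries the methyl group and is double-bonded to N4, and N4 bears the chlorophenyl group. In the product, N4 is bonded to C1, to C6 and to the chlorophenyl group, and C6 has become a carbonyl carbon with O5 as its oxygen. Across the arrow, N4-C1 forms and O5-C1 breaks, while C6-O5 rises to a double bond and C6-N4 drops to a single bond.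

The forecaster pictured N4 attacking C1 while O5 let go. It reasoned that the attack would run through a tight ring, since only O5 and C6 would lie between N4 and C1. The forecaster judged that the nitrogen lone pair could engage C1 with no prior isomerisation. The forecaster argued that the height of the barrier would depend on the cost of that tight ring and on the partial loss of carbonyl conjugation at C1 as that carbon became pyramidal. The forecaster assumed that the chlorophenyl group would make N4 a somewhat weaker nucleophile and would nudge the barrier upward. It thought that the ethyl and methyl groups would be electronically innocent. The forecaster reasoned that the charge separation building as N4 donated into the carbonyl would find no solvent to stabilise it. The forecaster expected N4-C1 and O5-C1 both to be stretched at the transition state, with N4-C1 somewhat the longer of the two. The forecaster inferred that bond making and bond breaking should be roughly balanced. It concluded that the transition state would be central, because the tight ring would force the two bonds to change together.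

Now the calculation. For the energies, what follows is electronic energy at ωB97M-V/def2-TZVP on geometries from B3LYP-D3(BJ)/def2-SVP in the gas phase, with each barrier counted from the minimum at the reactant end of the path, wherever nothing else is named. The optimised transition state has a single imaginary frequency of 319i cm-1. How high does it stand? Reaching it takes a barrier that comes to 18.1 kcal/mol above the minimum at the reactant end of the path, in electronic energy at ωB97M-V/def2-TZVP//B3LYP-D3(BJ)/def2-SVP in the gas phase. The blind forecast of 26.0 kcal/mol for the barrier in electronic energy above the minimum at the reactant end of the path at ωB97M-V/def2-TZVP//B3LYP-D3(BJ)/def2-SVP in the gas phase proved 7.9 kcal/mol too high. For the step as a whole, the path closes with a reaction energy that comes to -12.9 kcal/mol between the minima at the two ends of the path, in electronic energy at ωB97M-V/def2-TZVP//B3LYP-D3(BJ)/def2-SVP in the gas phase.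

Next come the distances of the two bonds that the drawing says must form and break. The forming bond comes with an N4-C1 distance of 1.91 Å at the transition state, against an N4-C1 distance of 1.43 Å at the product end of the path. The blind forecast of 1.90 Å for N4-C1 at the transition state proved 0.01 Å too short, which counts as a hit. The breaking bond has an O5-C1 distance of 1.79 Å, against an O5-C1 distance of 1.40 Å at the reactant end of the path. The blind forecast of 1.80 Å for O5-C1 at the transition state proved 0.01 Å too long, which counts as a hit.

A convention comes next: by bond order is meant the Wiberg bond order in the IAO basis, by charge the IAO charge, at B3LYP-D3(BJ)/def2-SVP. How far have the bonds come? The forming and breaking bonds stand at an N4-C1 bond order of 0.41 at the transition state and an O5-C1 bond order of 0.45. Around C6 the calculation has a C6-O5 bond order of 1.34 and a C6-N4 bond order of 1.48. The atoms of the exchange can be read the same way. O5 carries a charge of -0.33 e on O5 at the reactant end of the path and a charge of -0.43 e on O5 at the transition state. N4 carries a charge of -0.33 e on N4 at the reactant end of the path and a charge of -0.28 e on N4 at the transition state. For C1 the values are a charge of 0.54 e on C1 at the reactant end of the path and a charge of 0.50 e on C1 at the transition state.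

Expressed as progress, N4-C1 has made 38% of its change in bond order, and O5-C1 has made 52% of its change in bond order. The two forming and breaking bonds have made 45% of their change in bond order on average. The two bonds are also related by a synchronicity of 0.85 at the transition state. The motion across the barrier can be divided in the same terms. N4-C1 makes up 40% of the stretching of the two forming and breaking bonds in the imaginary mode, and O5-C1 makes up 60% of the stretching of the two forming and breaking bonds in the imaginary mode. As to the position of the saddle point along the path, the blind forecast that the transition state would be central holds: the saddle point is central.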